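`C/[CH:4]=[CH:7]\O.C=[C:5](C)[NH:8]N`

The bonds to make are C5-C7 and N8-C4, and the bond to break is N8-C5, in `C/[CH:4]=[CH:7]\O.C=[C:5](C)[NH:8]N>>C=[C:5](C)[C@@H:7](O)[C@@H:4](C)[NH:8]N`. The steps classed with this one are steps that start from two molecules, taken from a public data set and computed anew; they share one pattern of bonds with it: a carbon-carbon bond forms, a carbon-nitrogen bond forms, a carbon-nitrogen bond breaks and a carbon-carbon double bond becomes a single bond. Membership goes by the changing bonds and by which of them share an atom, not by what else the molecules bear; the largest member has 10 non-hydrogen atoms. The enol `C/[CH:4]=[CH:7]\O` has three carbons: C4 and C7 share the double bond, C4 carries a methyl group and one hydrogen, and C7 carries the hydroxyl group and one hydrogen. The hydrazine `C=[C:5](C)[NH:8]N` has N8 as its reacting nitrogen, which carries one hydrogen and an amino group and is bonded to C5. C5 is an alkene carbon, with a methylene end doubly bonded to it and a methyl group on it. C5-C7 forms between that alkene carbon and the hydroxyl-bearing carbon of the enol. N8-C4 forms at the methyl-bearing carbon of the enol. N8-C5 breaks, and C7-C4 drops to a single bond. At the saddle point C4, C7, C5 and N8 form a ring of four atoms. The product has two new bonds: C5 now bears C7 in the place of N8, C7 bears C5, the hydroxyl group and one hydrogen, and C4 bears N8, the methyl group and one hydrogen. C4 and C7 are both stereocentres as drawn. In this class two molecules meet at the saddle point; its barriers here are measured from the separated molecules, at B3LYP-D3(BJ)/def2-SVP, on that level's own geometries and harmonic frequencies, each gas ideal at 1 atm, 298.15 K. The Gibbs free energy of activation is the electronic barrier plus the changes in zero-point energy and thermal enthalpy, plus the entropy term, which is minus the temperature times the change in entropy. This step has an electronic barrier of 64.6 kcal/mol; in free energy it stands at 79.0 kcal/mol: a correction of +14.4 kcal/mol. The entropy term alone comes to +14.9 kcal/mol: at the saddle point two molecules move as one unit, and free motion has turned into vibration. The class is counted over 210 steps: their median correction is +14.1 kcal/mol, and four in five of them fall between +12.6 kcal/mol and +15.5 kcal/mol; the step told here lies inside that range. A margin of 1.5 kcal/mol around the electronic barrier plus 14.1 kcal/mol took in at least four in five of these steps: keep it for a further step. On this step the rule predicts 78.7 kcal/mol, the calculation finds 79.0 kcal/mol, 0.3 kcal/mol away, inside the margin.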